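`C=C[N:2]=[N+:6]=[N-:7].Fc1ccccc1[C:3]#[CH:8]>>C=C[n:2]1[n:6][n:7][cH:8][c:3]1-c1ccccc1F`

`COC[N:2]=[N+:6]=[N-:7].Fc1ccccc1[C:3]#[CH:8]>>COC[n:2]1[n:6][n:7][cH:8][c:3]1-c1ccccc1F`

Read from left to right, both reactions drawn here are of one class: each is a 1,3-dipolar cycloaddition of an azide to an alkyne.

The single change between the two structures is the group on N2. The vinyl member has a vinyl group there, two carbons joined by a double bond, with the nearer carbon attached to N2. The methoxymethyl member has a methylene carbon there, attached to N2 and to an oxygen, and that oxygen holds a methyl group. The rest of each azide is a chain of three nitrogens, N2, N6 and N7, drawn with a formal positive charge on N6 and a formal negative charge on N7.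

The alkyne partner is the same molecule in both reactions. It is a benzene ring with the triple bond on one ring carbon and a fluorine on the neighbouring ring carbon. C3 is the alkyne carbon attached to that ring, and C8 is the end carbon, which holds a hydrogen.

In both reactions two new bonds form: N2-C3 and N7-C8. Nothing is drawn as breaking. The changed group therefore sits directly on a reacting atom, N2, which takes one of the new bonds.

Each product is a triazole, a five-membered ring running N2, N6, N7, C8, C3. The fluorinated benzene ring stands on C3, a hydrogen stands on C8, and N2 keeps the vinyl group in the vinyl member and the methoxymethyl group in the methoxymethyl member.

Gaps of 1.0 kcal/mol or less are left uncalled; one set of geometries, from the gas phase, serves both media; electronic energy and the level B3LYP-D3(BJ)/def2-SVP hold for every barrier here; a barrier means, for both members, the height above the separated molecules.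

In the gas phase one finds a barrier of 13.3 kcal/mol for the vinyl member and of 11.4 kcal/mol for the methoxymethyl member: the methoxymethyl member has the lower one, by 1.9 kcal/mol.

The vinyl member's barrier stands at 15.0 kcal/mol and the methoxymethyl member's at 13.6 kcal/mol in a conductor-like polarizable continuum model of acetonitrile; the gap is 1.4 kcal/mol, and the lower barrier is the methoxymethyl member's.

The vinyl member's barrier moves by +1.7 kcal/mol from the gas phase to the conductor-like model of acetonitrile, the methoxymethyl member's by +2.2 kcal/mol; the gap, the methoxymethyl member's barrier less the vinyl member's, goes from -1.9 kcal/mol to -1.4 kcal/mol: a move of 0.5 kcal/mol.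

For the 420 pairs counted in this class, which 327 reactions make up, the same change of medium moves a barrier by 2.0 kcal/mol in the median and a pair's gap by 0.3 kcal/mol, sizes without sign; eight of ten gaps move by 0.8 kcal/mol or less; of the 226 pairs whose gap is called in the gas phase, the order is kept in the conductor-like model of acetonitrile by 185, turned round by none and too close to call for 41; the count holds this pair too.

Turning to a further pair of the class, the gap in the conductor-like model of acetonitrile is usually found within 0.8 kcal/mol of the gap in the gas phase; against a gap's 0.3 kcal/mol, a barrier's own median move is 2.0 kcal/mol: twice as much or more; none of these numbers says how accurate the continuum model is.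

Worked on this pair: a move of 0.5 kcal/mol, within the 0.8 kcal/mol that eight of ten keep; and the order stands: the lower barrier is the methoxymethyl member's in the gas phase and in the conductor-like model of acetonitrile.

How often such an estimate holds was counted on some computed cases of the class; for further cases it may hold less often.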